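`COC[N:6]=[N+:1]=[N-:9].C[C:7](C=O)=[CH2:3]`

Exam question: what does replacing the formyl group on C7 by a methylsulfonyl group do to the barrier and to the transition state of this ring closure?

The formyl member is drawn as `COC[N:6]=[N+:1]=[N-:9].C[C:7](C=O)=[CH2:3]>>COC[N:6]1[N:1]=[N:9][C@:7](C)(C=O)[CH2:3]1`, and the methylsulfonyl member as `COC[N:6]=[N+:1]=[N-:9].CS(=O)(=O)[C:7](C)=[CH2:3]>>COC[N:6]1[N:1]=[N:9][C@@:7](C)(S(C)(=O)=O)[CH2:3]1`. In both, the double bond C3-C7 has a bare methylene end, C3, and at the other end C7, which bears a methyl group and the varied group. The three nitrogens of the other partner run N6, N1, N9, with a methoxymethyl group on N6. Two bonds form, N6-C3 and N9-C7, and a ring of five atoms closes, holding N6, N1, N9, C7 and C3. C7 itself gains a bond, and the varied group sits directly on it; C3, the carbon at the other new bond, is its neighbour. What happens to the barrier? How long are N9-C7 and N6-C3 at each transition state, and how far has each come? Where does each step end?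

Here the level is ωB97M-V/def2-TZVP//B3LYP-D3(BJ)/def2-SVP in the gas phase, energies are told in electronic energy and a barrier is measured from the separated molecules, save where something else is named. The calculation finds that going from the formyl member to the methylsulfonyl member lowers the barrier in electronic energy above the separated molecules at ωB97M-V/def2-TZVP//B3LYP-D3(BJ)/def2-SVP in the gas phase by 1.6 kcal/mol, from 17.8 kcal/mol to 16.2 kcal/mol. For the same two reactions, the barrier in electronic energy above the separated molecules at B3LYP-D3(BJ)/def2-SVP in the gas phase for the methylsulfonyl member, 7.8 kcal/mol, is lower than that for the formyl member, 10.5 kcal/mol.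

Now the transition states. The varied group stands on C7. The next bond to ask about is N9-C7. How long is it in the two optimised structures? N9-C7 at the transition state of the formyl member, 2.32 Å, is longer than that bond at the transition state of the methylsulfonyl member, 2.23 Å. The bond orders are of Wiberg's kind, in the IAO basis, at B3LYP-D3(BJ)/def2-SVP. How far has N9-C7 come in each member? The share of its change in bond order that N9-C7 has made at the transition state of the formyl member, 28%, and that at the transition state of the methylsulfonyl member, 31%, are about the same.

The bond to ask about then is N6-C3, which closes at C3, the neighbour of C7. What distance does it show? N6-C3 at the transition state of the formyl member, 2.02 Å, is shorter than that bond at the transition state of the methylsulfonyl member, 2.10 Å. On bond order, N6-C3 has made 42% of its change in bond order at the transition state of the formyl member, and N6-C3 has made 37% of its change in bond order at the transition state of the methylsulfonyl member. Inside each member the two distances also stand side by side: N9-C7 at the transition state of the formyl member, 2.32 Å, is longer than N6-C3, 2.02 Å, and N9-C7 at the transition state of the methylsulfonyl member, 2.23 Å, is longer than N6-C3, 2.10 Å.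

How far along the path do these structures stand? The transition state is early in both members. Where does the step end? In the calculation, the reaction energy in electronic energy between the separate, relaxed molecules of the two sides at ωB97M-V/def2-TZVP//B3LYP-D3(BJ)/def2-SVP in the gas phase for the methylsulfonyl member, -34.1 kcal/mol, is lower than that for the formyl member, -27.8 kcal/mol.

And the N6-C3 distance at the transition state, how does it stand beside the barrier? In this pair the lower barrier in electronic energy above the separated molecules at ωB97M-V/def2-TZVP//B3LYP-D3(BJ)/def2-SVP in the gas phase goes with the longer N6-C3 distance at the transition state.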